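In `C[O:3][C@H:7](C)[C:2](N)(O)[OH:5]>>C[O:3][C@:2](N)(O)[C@H:7](C)[OH:5]`, C7 bears a hydrogen, a methyl group and the methoxy oxygen O3, and the neighbouring carbon C2 bears an amino group and two hydroxyl groups, one of them through O5. The class of this step gathers steps that start from one molecule, drawn from two public data sets and recomputed alike, in each of which, as here, two carbon-oxygen bonds form and two carbon-oxygen bonds break. Membership goes by the changing bonds and by which of them share an atom, not by what else the molecule bears; the largest member has 9 non-hydrogen atoms. The reactant `C[O:3][C@H:7](C)[C:2](N)(O)[OH:5]` is an open chain: the methyl carbon, C7 and C2 make up its backbone, and the methoxy group hangs from C7 through O3. C7 is a stereocentre as drawn, whereas C2, with its two hydroxyl groups, is none. The C7-O3 bond breaks and the C2-O3 bond forms: O3 with its methyl group passes from C7 to C2. The C2-O5 bond breaks and the C7-O5 bond forms: O5 with its hydrogen passes from C2 to C7. At the saddle point the reacting atoms C2, O3, C7 and O5 form a ring of four atoms. In the product `C[O:3][C@:2](N)(O)[C@H:7](C)[OH:5]`, C2 bears the methoxy group beside the amino group and one hydroxyl group, and is a stereocentre as drawn; C7 bears the hydroxyl group of O5 beside its hydrogen and methyl group. Counted from the minimum at the reactant end of the path: electronic energies, gas phase, geometries from B3LYP-D3(BJ)/def2-SVP throughout. From B3LYP/def2-SVP to B3LYP-D3(BJ)/def2-SVP this step's barrier goes from 80.5 kcal/mol to 80.2 kcal/mol: by -0.3 kcal/mol. In its class, 127 steps computed alike, the same change comes to -0.3 kcal/mol in the median and to between -0.6 kcal/mol and 0.0 kcal/mol in eight of ten: this step lies inside that span. A small median move, -0.3 kcal/mol: the allowance is what to mind; take the barrier at B3LYP/def2-SVP of a next step computed alike and add the median of its class; the barrier at B3LYP-D3(BJ)/def2-SVP should lie within 0.3 kcal/mol of that: it held in eight of ten or more of these steps. This step's own barriers, 80.5 kcal/mol at B3LYP/def2-SVP and 80.2 kcal/mol at B3LYP-D3(BJ)/def2-SVP, differ by 0.3 kcal/mol; the class's median added gives a sum of 80.2 kcal/mol, 0.0 kcal/mol away: within the allowance. This step is one of the 127 steps counted.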